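Notes for later, structures before anything else: `c1coc([C:8](=[O:2])/[CH:7]=[CH:1]\[O:5][SiH3:4])c1>>c1coc(/[C:8]([O:2][SiH3:4])=[CH:7]/[CH:1]=[O:5])c1`.

Left side, reacting atoms outward from silicon. Si4 carries three hydrogens and, besides those, only O5, so this is the bare silyl group with no carbon on silicon. O5 is bonded to Si4 and to C1. C1 bears one hydrogen and is double-bonded to C7, which also bears one hydrogen. The C7-C1 double bond is drawn with C8 and O5 on the same side. C7 is bonded to C8, a ketone carbon: it has its double bond to O2, and its third bond goes to the furan ring. That ring has five atoms, one of them oxygen, and it is attached through the ring carbon next to that oxygen.

Right side. Si4 now sits on O2, with its three hydrogens unchanged. C8 still bears the furan ring and is double-bonded to C7, and that double bond is drawn with C1 and O2 on the same side. C1 is now an aldehyde carbon, with its one hydrogen and a double bond to O5. Neither structure has a formal charge. Along the chain, the furan ring at C8 is the one substituent other than hydrogen, on both sides.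

The step drawn here, read from left to right, is a 1,5-shift of a silyl group between the two oxygens of a silyl enol ether of a 1,3-dicarbonyl compound.

Now the bonds. One bond forms and one breaks, and both are at Si4: O2-Si4 forms, O5-Si4 breaks. The carbon-oxygen chain between those two oxygens rearranges as drawn: O2-C8 drops to a single bond, C8-C7 rises to a double bond, C7-C1 drops to a single bond, and C1-O5 rises to a double bond. The furan ring is drawn alike on both sides, and so are the hydrogens on C7 and C1.

So the oxygen on C8 starts as a ketone oxygen and ends as a silyl ether oxygen, next to the furan ring. The oxygen on C1 does the reverse and ends as the aldehyde oxygen. The two sides are isomers, and O2, C8, C7, C1 and O5 form the same unbranched chain in both.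

At B3LYP-D3(BJ)/def2-SVP in the gas phase: electronic energies, counted from the minimum at the reactant end of the path; a bond's progress is the share made of its change in Wiberg bond order between the path's two ends. The barrier comes to 4.9 kcal/mol, the reaction energy to +0.5 kcal/mol. At the saddle point O2-Si4 measures 1.91 Å (bond order 0.47) and O5-Si4 measures 1.90 Å (bond order 0.47). The 49 steps of its class, computed alike, have a median of 50% for how far the two forming and breaking bonds have come at the saddle point, and eight of ten lie between 49% and 50%; here it is 50% on the mean: this step lies at the upper edge of that span, within a point of its end. Cut in two at their median reaction energy, +0.7 kcal/mol, these steps stand so: the less uphill half has its saddle points at a median of 50%, the other half at 50%: within a point of each other: in this class the two halves do not part; this step is of the less uphill half. Three classes computed alike, in the order of their median reaction energies, each with that median and with the median of how far the bonds have come at its saddle points: 292 steps of the kind a [4+2] cycloaddition of an alpha-oxoketene with an alkyne to a 4H-pyran-4-one: -58.4 kcal/mol, 24%; 2,211 steps of the kind a Claisen-type [3,3]-sigmatropic rearrangement of an allyl vinyl or allyl aryl ether, sulfide or amine: -16.3 kcal/mol, 44%; this step's own class, 49 steps: +0.7 kcal/mol, 50%. A next step of this step's class has one point to allow for around the class's median: eight of ten or more of its steps keep within that.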